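How much of each new bond is in place at the saddle point when this nitrile oxide meets the vinyl end of this substrate? Here is the step as drawn: `C(/CC(C=C(C)C)=O)(C)=C\[C@H](C[C@]([CH:8]=[CH2:3])(C)O)O.c1cc(ccc1[C:9]#[N+:1][O-:5])F>>[C:9]1(c2ccc(cc2)F)[CH2:3][C@H:8]([C@](C)(C[C@@H](/C=C(\C)CC(C=C(C)C)=O)O)O)[O:5][N:1]=1`. As drawn, the step is a cycloaddition of a nitrile oxide to a terminal alkene.

I read the drawing atom by atom. C3 is the terminal methylene carbon of the vinyl group, and C8 is its inner carbon, which bears one hydrogen. C8 is bonded to a carbon that carries a methyl group and a hydroxyl group. C9 is the nitrile oxide carbon with the fluorophenyl ring on it, N1 is its nitrogen and O5 its oxygen. C3-C9 and C8-O5 have to form. C3-C8 turns into a single bond, and C9-N1 is drawn as a triple bond on the left and a double bond on the right. The new ring in the product has five atoms. Elsewhere the substrate carries two other carbon-carbon double bonds, a ketone and a second hydroxyl group, and the drawing leaves all of these unchanged. Behind the energies and coordinates stands a neural network potential, OrbMol v2. The potential was fitted to ωB97M-V/def2-TZVPD. Energies and geometries both include a correction from a small network taught on like steps at the potential's target DFT level.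

That leaves some practical questions. How long are the two new bonds at the saddle point? The optimised structure has C3-C9 at 2.17 Å and C8-O5 at 2.32 Å at the transition state. For comparison, the product has C3-C9 at 1.51 Å in the path's last minimum and C8-O5 at 1.45 Å at the end of the path.

How much bonding do those distances carry? The charges and the Wiberg bond orders were taken from GFN2-xTB. The computation finds C3-C9 with a bond order of 0.27 at the saddle and C8-O5 with a bond order of 0.17. Within the two partners, the same structure has C3-C8 with a bond order of 1.69, C9-N1 with a bond order of 2.06 and N1-O5 with a bond order of 1.35.

Which partner supplies the charge? The substrate has given up electron density at the transition state, and the fluorophenyl nitrile oxide has taken up electron density at the transition state.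

What does the step cost, and where does it finish? Numbers mean gas-phase electronic energy, measured from the partners' complex. The computed climb comes out as a barrier of 18.5 kcal/mol. On the product side stands an energy change of -44.0 kcal/mol from start to end of the path. A single arrangement and conformer of the partners was followed, and a lower one is not ruled out. The drawing leaves out a hydrogen bond from a hydroxyl hydrogen to O5, present at all three points.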